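Notes to self, bonds to make and break, straight off the drawing: `CC(C)(C)[C:6]1=[CH:2][C@@H:8]2[O:7][C:3](=O)[C@@:5]1(Cl)[CH:11]=[CH:1]2>>O=[C:3]=[O:7].CC(C)(C)[c:6]1[c:5](Cl)[cH:11][cH:1][cH:8][cH:2]1`. As drawn, from left to right, this step is a retro-Diels-Alder loss of carbon dioxide from the bicyclic adduct of a 2-pyrone and an alkyne. C5-C3 and C8-O7 are the two bonds that break, and no bond forms between atoms that were unbonded in the reactant. The reactant has C5 and C8 as bridgeheads, joined by three bridges: C6-C2 and C11-C1, both drawn double, and the lactone bridge C3-O7. C5 carries the chlorine, and C6 next to it carries the tert-butyl group. C8, C2, C1 and C11 each carry one hydrogen. C3 carries the carbonyl oxygen, and O7-C3 rises to a double bond, giving carbon dioxide. The six carbons C5, C6, C2, C8, C1 and C11 make up the benzene ring of the second product. C5-C11, C5-C6, C1-C8 and C8-C2, all drawn single in the reactant, gain double-bond character. C11-C1 and C6-C2 become ring bonds of the benzene, with part of their double-bond character gone. The geometries are those optimised in the gas phase, and a solvent model enters by single-point energies on them; all barriers rest on electronic energies from B3LYP-D3(BJ)/def2-SVP; every barrier is taken from the reactant at its lowest located minimum. From the gas phase to a conductor-like polarizable continuum model of acetonitrile this step's barrier goes from 13.6 kcal/mol to 12.9 kcal/mol: a change of -0.7 kcal/mol. In the class as counted, 367 steps, eight of ten shifts lie from -1.8 kcal/mol to -0.2 kcal/mol, around a median of -1.0 kcal/mol; this step belongs to those counted and lies within that span. Turning to a further step of this class, its barrier in the gas phase less 1.0 kcal/mol stands for the one in the conductor-like model of acetonitrile; the margin on that is 0.8 kcal/mol, the span's greatest distance from the median; the margin is as wide as the shift scatters in the class and says nothing of a model's accuracy; the margin of this class is larger than half of its median shift (0.8 kcal/mol against 1.0 kcal/mol): in eight of ten counted steps the barrier shifts the same way, by -1.8 kcal/mol at one end and -0.2 kcal/mol at the other. For the step at hand, 13.6 kcal/mol less 1.0 kcal/mol gives 12.6 kcal/mol, and the calculation in the conductor-like model of acetonitrile has 12.9 kcal/mol, a distance of 0.3 kcal/mol, inside the margin; without the 1.0 kcal/mol of the rule the gap is 0.7 kcal/mol.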